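Note to self, reading `C[C:10]1=[C:6](C2CC2)[O:7][C:1](=[O:4])[C:9]1=[O:8]>>C[C:10]([C:6](C1CC1)=[O:7])=[C:9]=[O:8].[C-:1]#[O+:4]` from the left. The ring is five-membered: C10, C6, O7, C1 and C9. A methyl group sits on C10 and a cyclopropyl group on C6, and those two carbons share the carbon-carbon double bond of the ring. O7 is the ring oxygen, bonded to C6 on one side and to C1 on the other. C1 carries the carbonyl oxygen O4, and its neighbour C9 carries the carbonyl oxygen O8, so the ring holds two carbonyl groups on adjacent atoms, with C9 attached to C10.

Now the right-hand side. The products are the open chain `C[C:10](=[C:9]=[O:8])[C:6](=[O:7])C1CC1` and carbon monoxide, `[C-:1]#[O+:4]`. So C1 and O4 have left the ring as one unit. C1 has two ring bonds to give up, and both go: O7-C1 breaks and C1-C9 breaks. No bond forms in this step, and the rest of the change is a reshuffling of bond orders.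

Walk around what stays behind. O7 now has C6 as its sole partner, and O7-C6 rises to a double bond. C10-C6 drops to a single bond. C9-C10 rises to a double bond. C9 keeps O8, and C9-O8 is drawn double on both sides, so C10, C9 and O8 end up as a ketene unit. C6 becomes a ketone carbon that bears the cyclopropyl group and is attached to C10, and the methyl group remains on C10. On the departing fragment, C1-O4 rises to a triple bond.

One step takes the ring to both products. How high is its saddle point?

Energies are electronic, at B3LYP-D3(BJ)/def2-SVP; the barrier is counted from the minimum at the reactant end of the path; each number in a solvent rests on single points at the gas-phase geometries and is set against the gas phase; 0.5 kcal/mol or less counts as about the same. The calculation finds a barrier of 31.5 kcal/mol in the gas phase. In the conductor-like model acetonitrile raises the barrier by 3.7 kcal/mol and toluene raises it by 2.0 kcal/mol. In SMD acetonitrile raises the barrier by 5.0 kcal/mol and toluene raises it by 3.2 kcal/mol. For acetonitrile SMD leaves the barrier 1.3 kcal/mol above the conductor-like model's, the larger of the two gaps between the models. Charges are IAO charges. The labelled atoms are the ring atoms C1, C6, C9, C10 and O7 plus the carbonyl oxygens O4 and O8; at them O7-C1 and C1-C9 break, O7-C6 and C9-C10 rise to double bonds, C1-O4 rises to a triple bond and C10-C6 drops to a single bond. Signs aside, the labelled atoms bear about as much charge at the transition state as at the reactant end of the path. Of every 100 steps computed alike whose labelled atoms bear about as much charge, signs aside, at the transition state, acetonitrile in the conductor-like model lowers the barrier in 48, leaves it about the same in 35 and raises it in 17: this step is one of the 17 with the higher barrier; in SMD acetonitrile raises this step's barrier.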